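The rings first, as your question about this amide starts from them: a benzene ring at one end, and at the other a pyrrole ring fused along one edge to a cycloheptanone ring, with the amide link joining the benzene ring to the pyrrole ring. Here is the molecule, with its labels: `[c:5]1([C:2]([NH:1][c:3]2cc(S(=O)(N(CC)CC)=O)ccc2O)=[O:4])c2CCCCC(c2c([nH:7]1)C)=O`. The benzene ring carries a hydroxyl group on the carbon beside C3 and a diethylsulfonamide group further round, and the pyrrole ring carries a methyl group on the carbon beside N7. The motion is a rotation around the carbon-nitrogen bond of an N-aryl amide. On that link, C2 holds O4 and reaches C5 of the pyrrole ring, while N1 holds H1 and reaches C3 of the benzene ring. OrbMol v2 (a neural network potential) yielded energies and coordinates. Keep those labels in mind, as every step below is told through them.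

The drawing leaves several things open. Which group stands on the side of O4, and does that change? Does C2-N1 turn alone, or do the rings go with it? Does N1 keep its shape at the top of the barrier? What does the crossing cost?

Begin with the carbonyl and its neighbours. The side of O4 is held by C3 in the starting form and by H1 in the final form. Now follow the torsions. The torsion O4-C2-N1-H1 runs from about 160° through 73° at the top of the barrier to about 10°. The torsion O4-C2-N1-C3 is about 0° in the starting form, -54° at the top of the barrier and about -155° in the final form. At the top of the barrier both groups on N1 lean toward O4, one on each face of the carbonyl plane. Then read the bond itself. C2-N1 moves from 1.38 Å through 1.46 Å at the top of the barrier to 1.39 Å. At the top of the barrier the total of the bond angles around N1 comes to about 335°; it is 357° in the starting form and 359° in the final form. C2-O4 measures 1.21 Å at the top of the barrier, against 1.22 Å in the starting form and 1.22 Å in the final form.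

The rings answer the second question. C3-N1 turns as well on the way, and the group joined through C2-C5 turns as well. The twist about C2-C5 (zero when flat) goes from about 20° in the starting form to about 5° at the top of the barrier and to about 25° in the final form. The potential was built to copy ωB97M-V in def2-TZVPD.

Now for the cost of the crossing. Energies are gas-phase electronic energy, measured from the starting minimum, unless noted. The path passes a saddle point 7.8 kcal/mol above the start in electronic energy, and the same crossing carries a free energy barrier of 8.1 kcal/mol at 298 K (low modes treated after Grimme). A single initial conformer lies behind the barrier. The end minus the start comes to 0.1 kcal/mol in electronic energy, and the two count as level. In free energy at 298 K, the end minus the start is 0.7 kcal/mol. Only one of the two paths over the top was computed.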